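Bonds to make and break in `C[C:8](C)=[C:4]=O.FC(F)[C:2]#[CH:6]>>C[C:8]1(C)[C:4](=O)[C:2](C(F)F)=[CH:6]1`: C8-C6 and C4-C2 are new on the product side; nothing breaks outright, but C8-C4 drops to a single bond and C2-C6 drops to a double bond. The step drawn here, read from left to right, is a [2+2] cycloaddition of a ketene with an alkyne to a cyclobutenone. Left side first, two neutral molecules. The ketene is `C[C:8](C)=[C:4]=O`: C8 carries two methyl groups and C4 carries the oxygen through a double bond, which gives C4 two double bonds and no other substituent. The alkyne is `[CH:6]#[C:2]C(F)F`, with a terminal triple bond: C6 is the end carbon and carries one hydrogen, while C2 carries the difluoromethyl group, whose carbon holds two fluorines and one hydrogen. The right side is one neutral molecule, `C[C:8]1(C)[CH:6]=[C:2](C(F)F)[C:4]1=O`, and it has a four-membered, all-carbon ring. Going round it, the atoms run C8, C4, C2, C6 and back to C8. The pairing is the point to note: the ketene carbon with the two methyl groups ends up bonded to the alkyne carbon with the hydrogen, and the carbonyl carbon ends up bonded to the alkyne carbon with the difluoromethyl group. That places the ring's carbonyl group right next to the substituted end of the ring's double bond.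
Reaction energies are differences between the separate, relaxed molecules of the two sides; one set of geometries, optimised at B3LYP-D3(BJ)/def2-SVP, serves both levels; the comparison is of electronic energies in the gas phase. This step's reaction energy reads -42.7 kcal/mol at M06-2X/def2-TZVP and -46.5 kcal/mol at ωB97M-V/def2-TZVP; the shift is -3.8 kcal/mol. Among the 76 steps counted for this class, the median shift is -3.7 kcal/mol and eight of ten fall between -4.7 kcal/mol and -2.7 kcal/mol; this step is among those counted and lies inside that span. Given a further step of the class, take 3.7 kcal/mol off its reaction energy at M06-2X/def2-TZVP to estimate the one at ωB97M-V/def2-TZVP, with a margin of 1.0 kcal/mol (how far the span above reaches from its median); that margin is on the change of level alone. Applied to this step, the rule turns -42.7 kcal/mol into -46.4 kcal/mol (less 3.7 kcal/mol); the value computed at ωB97M-V/def2-TZVP is -46.5 kcal/mol; the difference, 0.1 kcal/mol, is inside the margin.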